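`O=C[c:7]1nc[cH:4][n:1][n:8]1.CC(=O)c1ccc([C:6]#[CH:9])cc1`

Two new carbon-carbon bonds, C7-C6 and C4-C9, and two broken ring bonds, C7-N8 and N1-C4: that is the job in `O=C[c:7]1nc[cH:4][n:1][n:8]1.CC(=O)c1ccc([C:6]#[CH:9])cc1>>CC(=O)c1ccc(-[c:6]2[c:7](C=O)nc[cH:4][cH:9]2)cc1.[N:1]#[N:8]`. The left-hand partner is a six-membered ring with three nitrogens and an aldehyde group on one carbon. The aldehyde group stands on C7, and C4 carries a hydrogen. On the alkyne, C6 holds the aryl ring with the acetyl group, and C9 holds a hydrogen. N1 and N8 are bonded to each other in the ring and leave as dinitrogen. The product is again a six-membered ring, now with one nitrogen. C6 and C9 are in that ring, the aldehyde group is still on C7, and the aryl ring is on C6.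

The step drawn here, read from left to right, is a Diels-Alder reaction of a triazine or pyridazine with an alkyne in which dinitrogen leaves in the same kinetic step. From the saddle point the path followed at this level leads down to the aromatic ring and dinitrogen and passes the bicyclic adduct's geometry without stopping at a minimum.

What I want from the calculation is a height for that saddle point, and the same saddle point can be quoted as several numbers, all correct. How high is it? How does the height move from one kind of energy to the next? From where is it counted?

I need a convention to start from: unless something else is named, an energy here is an electronic energy at ωB97M-V/def2-TZVP on geometries from B3LYP-D3(BJ)/def2-SVP in the gas phase and a barrier is counted from the separated molecules. I begin with the bare electronic figure, and the calculation gives a 23.0 kcal/mol barrier at ωB97M-V/def2-TZVP//B3LYP-D3(BJ)/def2-SVP in the gas phase, in electronic energy, above the separated molecules. With zero-point energy in the count, I get a 23.5 kcal/mol barrier at ωB97M-V/def2-TZVP//B3LYP-D3(BJ)/def2-SVP in the gas phase, in electronic energy with zero-point energy, above the separated molecules. Enthalpy is the next correction on my list, and it comes out as a 23.1 kcal/mol barrier at ωB97M-V/def2-TZVP//B3LYP-D3(BJ)/def2-SVP in the gas phase, in enthalpy, above the separated molecules. Free energy comes next, and here the calculation has a 36.6 kcal/mol barrier at ωB97M-V/def2-TZVP//B3LYP-D3(BJ)/def2-SVP in the gas phase, in free energy (harmonic, 1 atm), above the separated molecules.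

Low modes get their own treatment. The treatment after Grimme gives each vibration an entropy somewhere between that of a harmonic oscillator and that of a free rotor, the softer the vibration the closer to the rotor, and it leaves zero-point energy and enthalpy harmonic. With that treatment the free energy comes to a 37.7 kcal/mol barrier at ωB97M-V/def2-TZVP//B3LYP-D3(BJ)/def2-SVP in the gas phase, in free energy (low modes after Grimme, 1 atm), above the separated molecules.

The standard state is the last setting to change. For the harmonic free energy that leaves a 34.7 kcal/mol barrier at ωB97M-V/def2-TZVP//B3LYP-D3(BJ)/def2-SVP in the gas phase, in free energy (harmonic, 1 M), above the separated molecules. For the Grimme version I have a 35.9 kcal/mol barrier at ωB97M-V/def2-TZVP//B3LYP-D3(BJ)/def2-SVP in the gas phase, in free energy (low modes after Grimme, 1 M), above the separated molecules.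

Every figure so far starts from the separated molecules. Is there a second place to start counting, and how high is the saddle point from there? Taken from the complex, the electronic figure is a 32.2 kcal/mol barrier at ωB97M-V/def2-TZVP//B3LYP-D3(BJ)/def2-SVP in the gas phase, in electronic energy, above the complex of the two partners. One free-energy figure from that zero is a 34.1 kcal/mol barrier at ωB97M-V/def2-TZVP//B3LYP-D3(BJ)/def2-SVP in the gas phase, in free energy (harmonic, 1 M), above the complex of the two partners. Its Grimme counterpart is a 33.2 kcal/mol barrier at ωB97M-V/def2-TZVP//B3LYP-D3(BJ)/def2-SVP in the gas phase, in free energy (low modes after Grimme, 1 M), above the complex of the two partners.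

How far apart do the two zeros lie? Counted from the complex of the two partners the barrier in electronic energy at B3LYP-D3(BJ)/def2-SVP in the gas phase is 12.0 kcal/mol higher than counted from the separated molecules. The depth of the complex is no sharp number here: in a double-zeta basis close partners borrow each other's basis functions, and that lowers both the complex and the transition state by a few kcal/mol against the separated molecules.

That leaves the other end of the path, where the step leads. The path has a reaction energy of -88.1 kcal/mol at B3LYP-D3(BJ)/def2-SVP in the gas phase, in electronic energy, between the minima at the two ends of the path. The step has a reaction energy of -92.5 kcal/mol at ωB97M-V/def2-TZVP//B3LYP-D3(BJ)/def2-SVP in the gas phase, in electronic energy, between the minima at the two ends of the path.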